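Let us start with what the forecaster has in front of it, and what is hidden. It sees two drawn molecules, the product, the bonds that change, and the method that will be used. It sees no energy, no length, no bond order. We put the reaction on the board: `C[CH:7]=[CH2:8].C#C[C:6](=[O:1])[OH:4]>>C#C[C:6]([O:1][CH:7](C)[CH3:8])=[O:4]`. For names, partner A is `C#C[C:6](=[O:1])[OH:4]`, which bears O1, H4, O4 and C6, and partner B is `[CH2:8]=[CH:7]C`, which bears C7 and C8. Reading the drawing, the acidic hydrogen H4 leaves O4, so O4-H4 breaks. H4 lands on the terminal alkene carbon, so C8-H4 forms. The carbonyl oxygen attaches to the internal carbon, so C7-O1 forms. If we walk round O4, C6, O1, C7, C8 and H4, the reacting atoms close a ring of six.

Now the forecast. The forecaster reasoned that nothing is charged and nothing catalyses the step. It reasoned that a strong bond from oxygen to hydrogen has to be given up, while only the pi bond of the alkene would be cheap to give up. From that it expected a slow thermal addition. The forecaster thought the methyl group on C7 would steady a partial positive charge there while H4 binds and O1 is still unattached. The forecaster argued that the alkynyl group on C6 would make the acid more acidic and the carbonyl oxygen less basic. It reasoned that the one effect would ease the hydrogen transfer, and that the other would hold back the carbon-oxygen bond. The forecaster concluded that the barrier should come out somewhat under that of a plain alkanoic acid adding to ethylene. For the geometry it expected the hydrogen transfer to run further than the closing of the carbon-oxygen bond, with a stretched bond from oxygen to hydrogen and a still long contact from carbon to oxygen. The forecaster judged that the position of the transition state would be central.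

We turn to the calculation, and we take the geometry before any energy. As to the course of the path, the path runs in one stage. The bond being given up starts with O4-H4 at 0.99 Å at the reactant end of the path, and the optimised saddle point has O4-H4 at 1.35 Å at the transition state. The forecast of 1.25 Å for O4-H4 is 0.10 Å shorter than the calculated value and counts as a hit. Next we look across the ring at the oxygen that attacks: the computed structure shows C7-O1 at 2.12 Å, on the way to C7-O1 at 1.46 Å at the product end of the path. On this distance, the blind forecast of 2.05 Å for C7-O1 at the transition state is 0.07 Å shorter than the calculated value and counts as a hit. The third bond of the ring appears with C8-H4 at 1.29 Å.

How far has each bond come? A word on definitions: charges are IAO charges and bond orders are Wiberg bond orders in the IAO basis, at B3LYP-D3(BJ)/def2-SVP. On that scale O4-H4 stands at 58% of its change in bond order at the transition state, and C8-H4 stands at 51% of its change in bond order. For the carbon-oxygen bond, C7-O1 stands at 31% of its change in bond order. The calculation also states that O4-H4 is further along than C7-O1 at the transition state. Over the whole set, the three forming and breaking bonds have made 47% of their change in bond order on average at the transition state. The blind forecast that the transition state would be central holds: this is a central transition state.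

What does it cost to get there? Our convention for energies: barriers are counted from the separated molecules; unless something else is named they are given in electronic energy, in the gas phase, at M06-2X/def2-TZVP//B3LYP-D3(BJ)/def2-SVP. We split the climb into its parts. Bending the acid takes 43.7 kcal/mol of electronic energy to distort partner A into its transition-state shape at B3LYP-D3(BJ)/def2-SVP in the gas phase. The alkene needs 11.5 kcal/mol of electronic energy to distort partner B into its transition-state shape at B3LYP-D3(BJ)/def2-SVP in the gas phase. Against these stands an electronic interaction energy of -34.3 kcal/mol between the two distorted partners at the transition state at B3LYP-D3(BJ)/def2-SVP in the gas phase. At the level of the geometry itself we find a 20.8 kcal/mol barrier in electronic energy above the separated molecules at B3LYP-D3(BJ)/def2-SVP in the gas phase. The single-point energy on that geometry yields a 29.3 kcal/mol barrier in electronic energy above the separated molecules at M06-2X/def2-TZVP//B3LYP-D3(BJ)/def2-SVP in the gas phase. For the height, the blind forecast of 37.0 kcal/mol for the barrier in electronic energy above the separated molecules at M06-2X/def2-TZVP//B3LYP-D3(BJ)/def2-SVP in the gas phase lies 7.7 kcal/mol over the calculated value.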